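Chlorine and a methyl group stand at the two ends of the chain in `C/[CH:6]=[CH:9]/[CH:5]=[CH:7]/Cl.Fc1c(F)c(F)c(C[CH:8]=[O:1])c(F)c1F>>C[C@@H:6]1[CH:9]=[CH:5][C@H:7](Cl)[C@@H:8](Cc2c(F)c(F)c(F)c(F)c2F)[O:1]1`: the chlorine sits on C7 and the methyl group on C6, with C9 and C5 between them. C8 is the aldehyde carbon, double-bonded to O1 and joined through a methylene group to the pentafluorophenyl ring. As drawn, from left to right, this step is a hetero-Diels-Alder reaction of a diene with a heterodienophile. Two bonds form, C7-C8 and C6-O1. C5-C9 rises to a double bond, C7-C5 drops to a single bond, C9-C6 drops to a single bond and C8-O1 drops to a single bond.

The forecaster reasoned that the carbon-oxygen pi bond was strong and that a carbonyl overlapped poorly with a diene. It thought the electron-poor aldehyde should help. It reasoned that the diene had to adopt its less favoured cis conformation and that the chlorine should slightly deactivate it. For the overall change the forecaster reasoned that two pi bonds were traded for two sigma bonds, one of them a strong carbon-oxygen bond. The new ring and that exchange should place the product below the separated molecules in electronic energy. An all-carbon cycloadduct would lie deeper still, and the three ring substituents should trim the gain a little.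

Unless something else is named, an energy here is an electronic energy at ωB97M-V/def2-TZVP on geometries from B3LYP-D3(BJ)/def2-SVP in the gas phase and a barrier is counted from the separated molecules. The calculation locates an exo transition state in which the reacting atoms form a ring of six atoms. This saddle point stands at a barrier that comes to 23.5 kcal/mol in electronic energy above the separated molecules at ωB97M-V/def2-TZVP//B3LYP-D3(BJ)/def2-SVP in the gas phase. The blind forecast of 29.0 kcal/mol for the barrier in electronic energy above the separated molecules at ωB97M-V/def2-TZVP//B3LYP-D3(BJ)/def2-SVP in the gas phase came out 5.5 kcal/mol too high.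

The two partners also form a complex, a minimum with a count of its own. Taken as the zero, it yields a barrier that comes to 27.0 kcal/mol in electronic energy above the complex of the two partners at ωB97M-V/def2-TZVP//B3LYP-D3(BJ)/def2-SVP in the gas phase. Counted from the complex of the two partners the barrier in electronic energy at B3LYP-D3(BJ)/def2-SVP in the gas phase is 7.3 kcal/mol higher than counted from the separated molecules. Keep basis-set superposition in mind: with a double-zeta basis, partners that sit close use each other's basis functions, so the complex and the saddle point both come out a few kcal/mol too low relative to the separated molecules.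

The method comes next, with the structures held fixed. Keeping the structures of the saddle point and of the minima on both sides as B3LYP-D3(BJ)/def2-SVP gave them, the barrier in electronic energy above the separated molecules in the gas phase is 16.6 kcal/mol at B3LYP-D3(BJ)/def2-SVP, 21.3 kcal/mol at M06-2X/6-311+G(d,p), 20.1 kcal/mol at PBE0-D3(BJ)/def2-TZVP, 21.4 kcal/mol at ωB97X-D/def2-SVP and 23.5 kcal/mol at ωB97M-V/def2-TZVP. Three of these levels can also be read against the geometry's own. With B3LYP-D3(BJ)/def2-SVP as the reference, M06-2X/6-311+G(d,p)//B3LYP-D3(BJ)/def2-SVP gives a barrier, counted from the separated molecules, that is 4.7 kcal/mol higher, in electronic energy in the gas phase. With B3LYP-D3(BJ)/def2-SVP as the reference, PBE0-D3(BJ)/def2-TZVP//B3LYP-D3(BJ)/def2-SVP gives a barrier, counted from the separated molecules, that is 3.5 kcal/mol higher, in electronic energy in the gas phase. With B3LYP-D3(BJ)/def2-SVP as the reference, ωB97X-D/def2-SVP//B3LYP-D3(BJ)/def2-SVP gives a barrier, counted from the separated molecules, that is 4.8 kcal/mol higher, in electronic energy in the gas phase.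

The step closes with a -20.5 kcal/mol reaction energy in electronic energy between the minima at the two ends of the path at ωB97M-V/def2-TZVP//B3LYP-D3(BJ)/def2-SVP in the gas phase. The same two ends also carry a -15.9 kcal/mol reaction energy in electronic energy between the minima at the two ends of the path at B3LYP-D3(BJ)/def2-SVP in the gas phase. The overall change carries a -30.2 kcal/mol reaction energy in electronic energy between the separate, relaxed molecules of the two sides at ωB97M-V/def2-TZVP//B3LYP-D3(BJ)/def2-SVP in the gas phase. The blind forecast of -20.0 kcal/mol for the reaction energy in electronic energy between the separate, relaxed molecules of the two sides at ωB97M-V/def2-TZVP//B3LYP-D3(BJ)/def2-SVP in the gas phase came out 10.2 kcal/mol too high.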